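Let us start with what stands on the board. The reactant `C1[O:3][C:5]1([CH:4]=[O:8])[CH:7]=[O:9]` is a three-membered ring of a methylene carbon, O3 and C5. C5 is quaternary and carries two aldehyde groups: C4 with its oxygen O8, and C7 with its oxygen O9. The product `C1[O:3][C@@H:7]2[O:9][C@H:4]3[O:8][C@:5]132` is a cage in which all three oxygens sit in small rings that share C5.

Now the bonds. C5-O3 breaks, which opens the old three-membered ring. C7-O3 forms, so O3 moves from C5 to the neighbouring aldehyde carbon. O9-C4 forms, linking the two aldehyde groups through an oxygen. C5-O8 forms, and with it a new three-membered ring of C5, C4 and O8 closes. O9-C7 drops to a single bond, and so does C4-O8. The reacting atoms make up a ring of six atoms at the transition state.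

What would one expect from the drawing alone? The forecaster reasoned that the opening of the old ring would be the natural start, and that O3 would then be held next to C7. It therefore expected the bond from O3 to C7 to form as the ring opens. The forecaster thought that the link between the two aldehyde groups would come next. The closure of O8 onto C5 was expected to come at the end, since the forecaster judged it to be the most demanding closure in geometry. From this spread of events the forecaster inferred that the path would show a separate closing phase behind the saddle. The forecaster held that the product would lie high in energy, and it reasoned that the saddle should therefore sit toward the product side. With so many bonds changing at once, the barrier was expected to be high.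

Before we walk the path we fix our conventions: barriers are counted from the minimum at the reactant end of the path; unless something else is named they are given in electronic energy, in the gas phase, at B3LYP-D3(BJ)/def2-SVP. On the bonding side, the charges are IAO charges and the bond orders are of Wiberg's kind, in the IAO basis.

We begin near the reactant end and look at the old ring bond beside the three contacts that are to become bonds. 23% into the stretch of the path in which the bonds change, the electronic energy at B3LYP-D3(BJ)/def2-SVP in the gas phase stands at 49.6 kcal/mol above the minimum at the reactant end of the path; C7-O3 is 2.05 Å long (bond order 0.13), O9-C4 is 2.18 Å long (0.10), C5-O8 is 2.15 Å long (0.12), C5-O3 is 1.66 Å long (0.69).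

Next we ask where the top of the path lies. The calculation places it so that the transition state lies at 64% of the stretch of the path in which the bonds change. On this question, the blind forecast that the transition state would be late does not hold: judged by how far the bond changes have come, the transition state is central.

How high is that top? The calculation gives an 82.7 kcal/mol barrier in electronic energy above the minimum at the reactant end of the path at B3LYP-D3(BJ)/def2-SVP in the gas phase. With the second functional on the same geometry it gives an 81.8 kcal/mol barrier in electronic energy above the minimum at the reactant end of the path at ωB97M-V/def2-TZVP//B3LYP-D3(BJ)/def2-SVP in the gas phase. On the height, the blind forecast of 45.0 kcal/mol for the barrier in electronic energy above the minimum at the reactant end of the path at B3LYP-D3(BJ)/def2-SVP in the gas phase came out 37.7 kcal/mol too low.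

Which bond is where at the saddle? Here at the transition state, C7-O3 is less advanced than C5-O3, and at the transition state, C5-O8 and O9-C4 are about equally far along.

Then the sequence over the whole path. For the old ring bond and its replacement, along the path C7-O3 lags behind C5-O3. Among the new bonds, along the path C5-O8 and O9-C4 change together, and along the path O9-C4 and C7-O3 change together. On the pair that the forecaster singled out, the blind forecast that C7-O3 would change before C5-O8 along the path does not hold: along the path C5-O8 and C7-O3 change together.

Is there a separate closing phase beyond the saddle? On the shape of the path, the forecast that the path would run in two stages does not hold: the path runs in one stage.

Finally we go to the product end and look at the same four distances once again, now in the cage. 97% into the stretch of the path in which the bonds change, the electronic energy at B3LYP-D3(BJ)/def2-SVP in the gas phase stands at 62.2 kcal/mol above the minimum at the reactant end of the path; C7-O3 is 1.55 Å long (bond order 0.84), O9-C4 is 1.51 Å long (0.88), C5-O8 is 1.49 Å long (0.90), C5-O3 is 2.03 Å long (0.06).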